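Which bonds have to be made and broken in `O=C1CC/[N+:9](=[CH:1]/c2ccccc2)[N-:8]1.C[CH:5]=[O:2]>>C[C@@H:5]1[N:8]2C(=O)CC[N:9]2[C@H:1](c2ccccc2)[O:2]1`? C1-O2 and N8-C5 are the two bonds that form. C1-N9 drops to a single bond, and O2-C5 drops to a single bond as well. The drawn product has two five-membered rings that share a nitrogen-nitrogen bond.

The step drawn here, read from left to right, is a 1,3-dipolar cycloaddition of an azomethine imine to a carbonyl group.

What has to be known before a barrier for this step means anything? To begin with, the level that produced the structures. The saddle point and the minima on both sides were optimised at B3LYP-D3(BJ)/def2-SVP, and the saddle point has the exo shape. Every other level here is a single-point calculation on those structures. Two questions stay open. How high is the barrier at each level, and how far does each value stand from the one at the geometry's own level?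

From here on, unless the sentence names something else, read every energy as electronic energy at B3LYP-D3(BJ)/def2-SVP in the gas phase and every barrier as measured from the separated molecules. How high, then, is the saddle point at the level that located it? The calculation places it at a barrier of 6.9 kcal/mol in electronic energy above the separated molecules at B3LYP-D3(BJ)/def2-SVP in the gas phase. And what separates the two sides of the reaction? That answer is a -18.4 kcal/mol reaction energy in electronic energy between the separate, relaxed molecules of the two sides at B3LYP-D3(BJ)/def2-SVP in the gas phase.

Now the levels in turn, and a sceptic starts with the one that keeps the basis set, B3LYP/def2-SVP. What does it make of the saddle point? The same structures carry a barrier of 15.7 kcal/mol in electronic energy above the separated molecules at B3LYP/def2-SVP//B3LYP-D3(BJ)/def2-SVP in the gas phase. For the two sides, the result is a -12.0 kcal/mol reaction energy in electronic energy between the separate, relaxed molecules of the two sides at B3LYP/def2-SVP//B3LYP-D3(BJ)/def2-SVP in the gas phase. Going from B3LYP-D3(BJ)/def2-SVP to B3LYP/def2-SVP//B3LYP-D3(BJ)/def2-SVP, in electronic energy in the gas phase, raises the barrier, counted from the separated molecules, by 8.8 kcal/mol.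

What happens on moving to PBE0-D3(BJ)/def2-TZVP? Here the saddle point stands at a barrier of 8.8 kcal/mol in electronic energy above the separated molecules at PBE0-D3(BJ)/def2-TZVP//B3LYP-D3(BJ)/def2-SVP in the gas phase. The two sides are separated by a -20.7 kcal/mol reaction energy in electronic energy between the separate, relaxed molecules of the two sides at PBE0-D3(BJ)/def2-TZVP//B3LYP-D3(BJ)/def2-SVP in the gas phase. Going from B3LYP-D3(BJ)/def2-SVP to PBE0-D3(BJ)/def2-TZVP//B3LYP-D3(BJ)/def2-SVP, in electronic energy in the gas phase, raises the barrier, counted from the separated molecules, by 1.9 kcal/mol.

The same basis set serves ωB97X-D/def2-TZVP, so what does that level report? The calculation arrives at a barrier of 10.6 kcal/mol in electronic energy above the separated molecules at ωB97X-D/def2-TZVP//B3LYP-D3(BJ)/def2-SVP in the gas phase. Between the two sides lies a -20.4 kcal/mol reaction energy in electronic energy between the separate, relaxed molecules of the two sides at ωB97X-D/def2-TZVP//B3LYP-D3(BJ)/def2-SVP in the gas phase. Going from B3LYP-D3(BJ)/def2-SVP to ωB97X-D/def2-TZVP//B3LYP-D3(BJ)/def2-SVP, in electronic energy in the gas phase, raises the barrier, counted from the separated molecules, by 3.7 kcal/mol.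

One level remains, M06-2X/6-311+G(d,p), and it has a basis set of its own. What does it assign to the saddle point? Its value is a barrier of 7.0 kcal/mol in electronic energy above the separated molecules at M06-2X/6-311+G(d,p)//B3LYP-D3(BJ)/def2-SVP in the gas phase. The two sides come out at a -23.3 kcal/mol reaction energy in electronic energy between the separate, relaxed molecules of the two sides at M06-2X/6-311+G(d,p)//B3LYP-D3(BJ)/def2-SVP in the gas phase. Going from B3LYP-D3(BJ)/def2-SVP to M06-2X/6-311+G(d,p)//B3LYP-D3(BJ)/def2-SVP, in electronic energy in the gas phase, moves the barrier, counted from the separated molecules, by 0.1 kcal/mol: the two values count as about the same.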